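`CC(=O)[N-:1]/[N+:7](C)=[N:6]/C.C1CC1[CH:2]=[CH2:4]>>CC(=O)[N:1]1[N:7](C)[N:6](C)[C@@H:2](C2CC2)[CH2:4]1`

`C/[N:6]=[N+:7](\C)[N-:1]C(=O)C(F)(F)F.C1CC1[CH:2]=[CH2:4]>>C[N:6]1[N:7](C)[N:1](C(=O)C(F)(F)F)[CH2:4][C@H:2]1C1CC1`

The pair shown is made of two reactions of a single class: from left to right as drawn, a 1,3-dipolar cycloaddition of an azimine to an alkene each time.

The acetyl member and the trifluoroacetyl member start from the same alkene, with a cyclopropyl group on C2 and a bare methylene end at C4. Each also has the same chain of three nitrogens, with a methyl group on N6 and another on N7. The left-hand side of each reaction is two separate molecules: that alkene and an open-chain azimine. In the chain, N6 is double-bonded to N7, N7 carries a formal positive charge and N1 carries a formal negative charge.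

The right-hand side of each reaction is one molecule with no formal charges, built around a saturated five-membered ring of three nitrogens and two carbons. The ring order is N1, N7, N6, C2, C4. Two bonds form: N6-C2 and N1-C4. N6-N7 drops to a single bond, and C2-C4 drops to a single bond.

The one group that differs sits on N1: an acetyl group in the acetyl member, a trifluoroacetyl group in the trifluoroacetyl member. On each side of the arrow it stands directly on an atom whose bonds change. On the left, N1 is the charged end of the chain; on the right, N1 is the ring nitrogen bonded to N7 and C4. The swap itself, three fluorines for three hydrogens, lies further off, on the carbon beyond the carbonyl carbon.

Either member's reaction energy is a difference between the separate, relaxed molecules of the two sides: right-hand side less left-hand side; the level B3LYP-D3(BJ)/def2-SVP and the gas phase are common to the four reaction energies; a difference of 1.0 kcal/mol or less is too close to call; above that, the lower reaction energy is the more negative or less positive one; the structures of reactants and products were optimised once, at B3LYP-D3(BJ)/def2-SVP, and their harmonic frequencies come from that level too; each free energy is that of ideal gases at 1 atm and 298.15 K; where two molecules become one, the free motion of two is traded for vibration in one, and the entropy so lost puts the reaction energy in free energy above the electronic one.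

The acetyl member has a reaction energy of -46.8 kcal/mol in electronic energy, the trifluoroacetyl member one of -42.8 kcal/mol; the acetyl member's reaction energy is the lower of the two, by 4.0 kcal/mol.

The reaction energies in free energy are -27.7 kcal/mol (the acetyl member) and -23.4 kcal/mol (the trifluoroacetyl member): the acetyl member is lower in reaction energy by 4.3 kcal/mol.

Run the trifluoroacetyl member's reaction forwards and the acetyl member's backwards, on paper: the energy of that exchange is the trifluoroacetyl member's reaction energy less the acetyl member's.

Between electronic energy and free energy the shifts in reaction energy are +19.1 kcal/mol for the acetyl member, +19.4 kcal/mol for the trifluoroacetyl member; that takes the difference from +4.0 kcal/mol to +4.3 kcal/mol: a change of 0.3 kcal/mol.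

For this class the count runs over 289 pairs, which draw on 214 reactions: this change of the kind of energy shifts a reaction energy by 19.2 kcal/mol and the difference within a pair by 0.6 kcal/mol, median sizes; in eight pairs out of ten the difference changes by at most 1.0 kcal/mol; a lower member can be named in electronic energy in 224 pairs: in free energy the same member is lower in 208, the other in none, and the call is too close in 16; that count includes this pair.

If the pair is a new one of this class, no correction is applied: the difference in electronic energy is taken over in free energy, and eight times out of ten that misses by 1.0 kcal/mol or less; in 208 of the 224 ranked pairs the lower member stays the same; single reaction energies are shifted at least twice as much, 19.2 kcal/mol against 0.6 kcal/mol in the median; the counts compare one setting with the other and give no verdict on the harmonic treatment.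

This pair's own difference changes by 0.3 kcal/mol between the two settings, within the rule's 1.0 kcal/mol; in electronic energy as in free energy, the lower reaction energy belongs to the acetyl member.

How often such an estimate holds was counted on some computed cases of the class; for further cases it may hold less often.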